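Here is the molecule behind your question about how this amide turns: `Fc1ccc[c:7]([c:5]1[C:4]([NH:6][c:1]1cc(cn2c(nnc12)C)-c1cc(ccc1OC)F)=[O:2])F`

Start at the methoxy group. It sits on a benzene ring that also carries a fluorine, and that ring joins a fused bicycle built from a pyridine ring and a triazole ring bearing a methyl group. Walk along the pyridine ring to C1, which sits beside the fusion carbon and holds N6. N6 carries H6 and is bonded to C4, and C4 holds O2 and C5. C5 belongs to a benzene ring with a fluorine on each flanking carbon. The moving part is C4-N6. The motion is a turn about the bond from carbon to nitrogen of an N-aryl amide. Start and end share one drawing, with every bond kept. The energies and structures were taken from a neural network potential named OrbMol v2. H6 and C1 trade places: H6 is on the side of O2 at the outset, C1 at the finish.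

The forecaster saw the drawing, the kind of step and a note on the starting form, and no number. It took the start for the unusual amide arrangement, with the fused bicycle pressed toward the difluorophenyl ring, and the end for the ordinary one. It judged the end clearly more stable, since ordinary anilides already favour that form through aligned dipoles and lower strain, and here the bicycle could lie almost in the amide plane, with H6 touching the neighbouring triazole nitrogen and the ring hydrogen beside C1 making a weak contact with O2. In the start, it reasoned, the aromatic units crowded each other and the bicycle had to twist, though part of the contact between H6 and that nitrogen survived. It pictured the barrier as a partial loss of nitrogen donation into the carbonyl: the twisted difluorophenyl ring gave C4 little and its fluorines left C4 electron-poor, keeping that donation strong, while the electron-poor heteroaryl on N6 competed for the nitrogen's electrons and eased the turn somewhat. It set a barrier from the ordinary form first, then subtracted the energy gap to reach the figure from the higher start. At the transition state it pictured C4-N6 losing its double-bond character and stretching.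

OrbMol v2 was fitted to ωB97M-V with def2-TZVPD. At the outset the torsion angle O2-C4-N6-H6 is about 15°, at the top 59°, at the finish about 180°. The torsion O2-C4-N6-C1 moves from about 180° through -73° at the top to about 0°. At the top H6 and C1 straddle the carbonyl plane and lean toward O2. At the top C4-N6 reads 1.44 Å; it is 1.37 Å at the outset and 1.36 Å at the finish. The guess of 1.44 Å for the axis at the saddle point met the computed value. At the top the sum of the three bond angles at N6 comes to about 340°; it is 359° at the outset and 360° at the finish. C4-C5 turns as well on the way: at the outset the tilt about C4-C5, counted from flat, is about 70°, at the top about 35°, at the finish about 90°. At the top C4-C5 measures 1.49 Å; it is 1.50 Å at the outset and 1.51 Å at the finish.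

Gas-phase electronic energy is meant, measured from the starting form. The path passes through a saddle point 15.6 kcal/mol above the start. The path started from a single initial conformer. The same top gives 17.3 kcal/mol for the reverse step. Counted from the start, the final form is 1.7 kcal/mol lower. For the barrier the guess stood at 12.0 kcal/mol, 3.6 kcal/mol too low. The guess for end minus start, -6.5 kcal/mol, proved 4.8 kcal/mol too low. Only one of the two ways over the top was followed.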